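Reading the groups off the drawing `C[C:6]#[N+:5][C-:4](c1ccc(C(F)(F)F)cc1)[CH:7]=[CH2:1]>>C[C:6]1=[N:5][C:4](c2ccc(C(F)(F)F)cc2)=[CH:7][CH2:1]1`, C6 carries a methyl group, and C4 carries a phenyl ring with a trifluoromethyl group para to the point of attachment. C4 also carries a vinyl group, made up of the CH carbon C7 and the terminal methylene C1. Between C4 and C6 stands N5, which has no substituent of its own. N5 is triple-bonded to C6 and carries a formal plus charge, while C4 carries a formal minus charge. The starting molecule is an open chain of five atoms, running C6, N5, C4, C7, C1, with the two opposite charges next to each other and no net charge overall. The two ends of that chain are the atoms that meet. C6-C1 forms, closing the ring; it is the one new bond in the drawing, and no bond breaks. In the same step, C6-N5 goes from a triple bond to a double bond, C7-C1 drops to a single bond, and C4-C7 rises to a double bond. The product is a five-membered ring with no formal charges on it, a cyclic imine in which C1 is now a saturated ring methylene joined to both C6 and C7.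

This reaction's class has a card (the numbers of one class's reactions, counted together), which rests on 42 reactions of our own computing; each is, as drawn, a 1,5-electrocyclisation of a C-vinyl nitrile ylide; these reactions all start from a C-vinyl nitrile ylide with methyl on the nitrile carbon and a second group on the carbanion carbon. Energies are electronic energies at ωB97M-V/def2-TZVP//B3LYP-D3(BJ)/def2-SVP in the gas phase; a barrier counts from the minimum at the reactant end of the path. Eight of ten barriers of the card lie between 7.8 kcal/mol and 9.3 kcal/mol; the median is 8.9 kcal/mol. On its own members, one left out at a time, the card's estimate errs by 0.4 kcal/mol on the mean and stays within two kcal/mol for 98% of them. For this reaction, left out of the count, the card says 8.9 kcal/mol. Computed, this reaction's barrier comes to 8.8 kcal/mol. The range of eight in ten of the card's barriers has this one inside it. The estimate came out 0.1 kcal/mol too high, a miss smaller than the card's mean error of 0.4 kcal/mol. At the saddle point, C6-C1: between 2.41 Å and 2.47 Å in eight of ten of the card's reactions, 2.43 Å by the card's estimate, 2.42 Å in the calculation.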